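I start with what is drawn. The acetyl member is `C/[N+:4]([CH2-:7])=[CH:6]/[C:2](C)=O.C/[CH:8]=[CH:1]\CO>>C[N:4]1[CH2:7][C@@H:1](CO)[C@@H:8](C)[C@H:6]1[C:2](C)=O`. In the dipole, C6 carries an acetyl group through C2. C7 is a bare methylene end, and N4 sits between them with its methyl group. On the alkene, C8 carries a methyl group and C1 a hydroxymethyl group. Two bonds form: C6-C8 and C7-C1. C8-C1 and N4-C6 each drop to a single bond. The drawn product `CC(=O)[C@@H]1[C@H](C)[C@H](CO)CN1C` has a five-membered ring holding one nitrogen.

Now the one change. The other dipole is `[CH2-:7]/[N+:4](C)=[CH:6]\C`, with a methyl group on C6 in place of the acetyl group. I fix the position: the varied group stands directly on C6, an atom that gains a bond. Nothing else differs.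

I turn to what a forecaster made of these structures. The forecaster reasoned that conjugation with the acetyl group would stabilize the dipole. The forecaster reasoned that this dipole would give up part of that stabilization once C6 began to pyramidalize. The methyl dipole should then be the more reactive partner. The forecaster expected the methyl member to have the lower barrier, and it guessed a value for the gap between the two.

Energies now: unless something else is named, barriers are counted from the separated molecules and given in electronic energy, in the gas phase, at ωB97M-V/def2-TZVP//B3LYP-D3(BJ)/def2-SVP. The blind forecast that the methyl member would have the lower barrier holds: the barrier in electronic energy above the separated molecules at ωB97M-V/def2-TZVP//B3LYP-D3(BJ)/def2-SVP in the gas phase for the acetyl member, 2.1 kcal/mol, is higher than that for the methyl member, 1.0 kcal/mol. On the size of the gap, the blind forecast of 3.0 kcal/mol for the gap by which the methyl member would lie below the other, both barriers taken in electronic energy above the separated molecules at ωB97M-V/def2-TZVP//B3LYP-D3(BJ)/def2-SVP in the gas phase, came out 1.9 kcal/mol too large, which counts as a hit. Put as one step from member to member, the barrier in electronic energy above the separated molecules at ωB97M-V/def2-TZVP//B3LYP-D3(BJ)/def2-SVP in the gas phase of the acetyl member lies 1.1 kcal/mol above that of the methyl member.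

I go to the transition states, one bond at a time. The acetyl group stands on C6. The bond to ask about now is C6-C8. Before any talk of progress, I settle the measure: the bond orders are of Wiberg's kind, in the IAO basis, at B3LYP-D3(BJ)/def2-SVP. C6-C8 at the transition state of the methyl member, 2.35 Å, is shorter than that bond at the transition state of the acetyl member, 2.60 Å. The share of its change in bond order that C6-C8 has made at the transition state of the methyl member, 31%, is larger than that at the transition state of the acetyl member, 21%.

Next comes the methylene end, with its new bond C7-C1. The share of its change in bond order that C7-C1 has made at the transition state of the methyl member, 29%, is smaller than that at the transition state of the acetyl member, 41%. C7-C1 at the transition state of the methyl member, 2.52 Å, is longer than that bond at the transition state of the acetyl member, 2.14 Å.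

I weigh the two bonds within each member. At the transition state of the methyl member, C6-C8 and C7-C1 are about equally far along. At the transition state of the acetyl member, C6-C8 is less advanced than C7-C1. On the place along the path, the transition state is early in both members.

Then I look at where each path ends: the reaction energy in electronic energy between the separate, relaxed molecules of the two sides at ωB97M-V/def2-TZVP//B3LYP-D3(BJ)/def2-SVP in the gas phase for the methyl member, -75.7 kcal/mol, is lower than that for the acetyl member, -59.5 kcal/mol. I look at the barriers once more: the barrier in electronic energy above the separated molecules at B3LYP-D3(BJ)/def2-SVP in the gas phase for the acetyl member, -4.3 kcal/mol, is lower than that for the methyl member, -1.8 kcal/mol.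

How does the C7-C1 distance at the transition state go with the barrier in this pair?

In this pair the lower barrier in electronic energy above the separated molecules at ωB97M-V/def2-TZVP//B3LYP-D3(BJ)/def2-SVP in the gas phase goes with the longer C7-C1 distance at the transition state.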